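The acetoxymethyl member: `[CH:2]#[CH:7].CC(=O)OCO[BH:6]OCOC(C)=O>>CC(=O)OCO[B:6](OCOC(C)=O)[CH:2]=[CH2:7]`. The cyclopropyl member: `[CH:2]#[CH:7].C1CC1O[BH:6]OC1CC1>>C1CC1O[B:6](OC1CC1)[CH:2]=[CH2:7]`. The two reactions drawn here belong to one class: read from left to right, each is a hydroboration of an alkyne by a free monomeric borane, boron and hydrogen adding to one side over four centres. What stays the same in both reactions is the alkyne and the reacting core of the borane. The alkyne is ethyne, `[CH:2]#[CH:7]`, with its two carbons labelled C2 and C7 and one hydrogen on each. In each borane, the boron atom B6 carries the hydrogen H6 and two oxygen atoms. Four atoms react: C2, C7, B6 and H6. The C2-B6 bond forms, the C7-H6 bond forms, and the B6-H6 bond breaks. C2-C7 is drawn as a triple bond in the alkyne and as a double bond in the product. The one group that is changed stands on the two oxygen atoms of the borane, and it occurs twice in each molecule. In the acetoxymethyl member, each of these oxygens bears an acetoxymethyl group: a methylene carbon bonded to that oxygen and to the single-bonded oxygen of an acetate ester. In the cyclopropyl member, each of these oxygens bears a cyclopropyl group, a three-membered carbon ring bonded through one of its carbons. In both members this group is further off from the reacting atoms: one oxygen atom separates it from B6, and none of its own atoms forms or breaks a bond. The products are `[CH2:7]=[CH:2][B:6](OCOC(C)=O)OCOC(C)=O` for the acetoxymethyl member and `[CH2:7]=[CH:2][B:6](OC1CC1)OC1CC1` for the cyclopropyl member. In each, B6 retains both oxygens and is bonded to C2 of a vinyl group, whose C7 end is a methylene carbon that carries H6. All barriers here are electronic energies from one level, B3LYP-D3(BJ)/def2-SVP; either member's barrier starts from the separated molecules; the energies in both media rest on the geometries optimised in the gas phase; at 1.0 kcal/mol or less a gap counts as too close to call. The acetoxymethyl member's barrier stands at 22.1 kcal/mol and the cyclopropyl member's at 29.6 kcal/mol in the gas phase: the acetoxymethyl member has the lower barrier, by 7.5 kcal/mol. The barriers in a conductor-like polarizable continuum model of toluene are 22.5 kcal/mol for the acetoxymethyl member and 28.8 kcal/mol for the cyclopropyl member: the acetoxymethyl member has the lower barrier, by 6.3 kcal/mol. From the gas phase to the conductor-like model of toluene the acetoxymethyl member's barrier moves by +0.4 kcal/mol and the cyclopropyl member's by -0.8 kcal/mol; the cyclopropyl member's barrier less the acetoxymethyl member's makes a gap of +7.5 kcal/mol before the change and of +6.3 kcal/mol after, a move of 1.2 kcal/mol. Taking the counted pairs of the class together, 37 pairs of 43 reactions, a gap moves by 0.2 kcal/mol in the median where a barrier moves by 0.6 kcal/mol (sizes alone), and by 0.6 kcal/mol or less in eight pairs of ten; the order that is called in the gas phase, in 30 pairs, stands in the conductor-like model of toluene in 30, is turned round in none and is too close to call in none; the count takes in this pair too. For a further pair of this class, the gap in the gas phase stands for the gap in the conductor-like model of toluene, give or take 0.6 kcal/mol in eight cases of ten; against a gap's 0.2 kcal/mol, a barrier's own median move is 0.6 kcal/mol: twice as much or more; these numbers are on the change of medium alone, not on how true the continuum model is. This pair's own move of the gap, 1.2 kcal/mol, lies beyond the 0.6 kcal/mol that covers eight cases of ten; the acetoxymethyl member has the lower barrier in the gas phase and in the conductor-like model of toluene alike: the order holds.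

How often such an estimate holds was counted on some computed cases of the class; for further cases it may hold less often.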